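In `[H]/N=C(/C)N[C:5](=O)/[NH+:4]=[C-:3]/C>>[H]/N=C(/C)N[C:5](=O)/[C:3](C)=[N:4]/[H]`, the bond C5-C3 has to be made and the bond C5-N4 has to be broken. The steps classed with this one are steps that start from one molecule, taken from a public data set and computed anew; they share one pattern of bonds with it: a carbon-carbon bond forms and a carbon-nitrogen bond breaks. For the class it counts which bonds change and which of them share an atom, nothing else in the molecule; no member has more than 10 non-hydrogen atoms. The reactant is an open chain with no net charge and two formal charges of opposite sign on neighbouring atoms. N4 carries the formal positive charge and one hydrogen, and it is bonded to C5 and, by a double bond, to C3. C3 carries the formal negative charge and a methyl group, and it has no hydrogen. C5 is a carbonyl carbon, bonded to N4 and to a further nitrogen. That nitrogen bears one hydrogen and is bonded to a carbon that carries a methyl group and a double bond to a terminal nitrogen with one hydrogen. At the saddle point, the reacting atoms C3, N4 and C5 form a ring of three atoms. The product has no formal charges. Through the new C5-C3 bond, C5 now bears C3, its oxygen and the further nitrogen, C3 bears C5, the methyl group and the double bond to N4, and N4 bears that double bond and its hydrogen. Both barriers are electronic energies in the gas phase, counted from the minimum at the reactant end of the path, on geometries from B3LYP-D3(BJ)/def2-SVP. This step's barrier reads 31.1 kcal/mol at B3LYP-D3(BJ)/def2-SVP and 31.4 kcal/mol at ωB97M-V/def2-TZVP, a move by +0.3 kcal/mol. That move has a median of +0.3 kcal/mol in its class (155 steps computed alike) and runs from -5.1 kcal/mol to +6.3 kcal/mol in eight of ten: this step lies inside that span. The class's median move is small, +0.3 kcal/mol, so it is the allowance that counts; what carries over to a next step computed alike is the barrier at B3LYP-D3(BJ)/def2-SVP plus the class's median, with an allowance of 6.0 kcal/mol, as an estimate of the barrier at ωB97M-V/def2-TZVP: it held in eight of ten or more of these steps. Taken as it is, this step's barrier at B3LYP-D3(BJ)/def2-SVP misses the one at ωB97M-V/def2-TZVP by 0.3 kcal/mol; adding the median gives 31.4 kcal/mol and leaves 0.0 kcal/mol: within the allowance. The 155 steps counted include this step.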